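`C[C@H:8]1[CH:9]=[C:7](C2CCC2)[CH2:6][S:2]1(=O)=O>>C/[CH:8]=[CH:9]/[C:7](C1CCC1)=[CH2:6].O=[S:2]=O`

`C[C@@H:8]1[CH:9]=[C:7](c2ccccn2)[CH2:6][S:2]1(=O)=O>>C/[CH:8]=[CH:9]/[C:7](c1ccccn1)=[CH2:6].O=[S:2]=O`

The pair shown is made of two reactions of a single class: from left to right as drawn, a cheletropic loss of sulfur dioxide from a 3-sulfolene to a diene each time.

The one change between the two structures is the group on C7: a cyclobutyl group in the cyclobutyl member, a 2-pyridyl group in the 2-pyridyl member. Everything else here goes for both reactions. The left-hand side is one molecule, a five-membered ring with a sulfur bearing two oxygens. By labels, the ring runs S2, C6, C7, C9, C8 and back to S2, with a methyl group on C8 and the ring double bond between C9 and C7. The right-hand side is two molecules: an open-chain diene and sulfur dioxide. Gone on the right are C8-S2 and C6-S2, so S2 stands in a molecule of its own. C8-C9 rises to a double bond, C7-C6 rises to a double bond, and C9-C7 drops to a single bond. The diene chain reads C8, C9, C7, C6, with the methyl group on C8 and C6 as a methylene end. Note for later: the varied group sits directly on C7, an atom whose bonds change, on both sides of the arrow. On the left, C7 is bonded to C6, which carries S2, and C9 stands between C7 and C8. On the right, C7 is an inner diene carbon, between C9 and C6.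

Structures are not part of the comparison: reactants and products are those optimised at B3LYP-D3(BJ)/def2-SVP for both levels; the reaction energies compared are electronic ones, for the gas phase; lower means more negative or less positive, and a lower member is named only where the two differ by more than 1.0 kcal/mol; for both members the reaction energy is taken between the separate, relaxed molecules of the two sides, right-hand side less left-hand side.

At B3LYP-D3(BJ)/def2-SVP, 10.0 kcal/mol is computed as the reaction energy of the cyclobutyl member, 13.0 kcal/mol as that of the 2-pyridyl member, so that the cyclobutyl member lies 3.0 kcal/mol lower.

Taken at ωB97M-V/def2-TZVP, the reaction energy is 18.8 kcal/mol in the cyclobutyl member's case and 20.8 kcal/mol in the 2-pyridyl member's; the two differ by 2.0 kcal/mol, with the cyclobutyl member the lower.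

The difference, the 2-pyridyl member's reaction energy less the cyclobutyl member's, is itself a reaction energy: that of a formal exchange, the 2-pyridyl member's reaction run forwards and the cyclobutyl member's run backwards.

As the level changes, the cyclobutyl member's reaction energy shifts by +8.8 kcal/mol, the 2-pyridyl member's by +7.8 kcal/mol; that takes the difference from +3.0 kcal/mol to +2.0 kcal/mol: a change of 1.0 kcal/mol.

From 293 reactions of this class 397 pairs were formed and counted: a pair's difference changes by a median of 0.7 kcal/mol, against 9.1 kcal/mol for a reaction energy alone, both as sizes; in eight pairs out of ten the change is 1.5 kcal/mol or less; 300 pairs can be ranked at B3LYP-D3(BJ)/def2-SVP, and at ωB97M-V/def2-TZVP the ranking is unchanged in 269, reversed in none and lost, as too close, in 31; that count includes this pair.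

If a further pair from the class is to be judged, the difference at B3LYP-D3(BJ)/def2-SVP is kept as the estimate at ωB97M-V/def2-TZVP, with 1.5 kcal/mol either way covering eight cases out of ten; in 269 of the 300 ranked pairs the lower member stays the same; the 0.7 kcal/mol of a difference compares with 9.1 kcal/mol for a reaction energy on its own: at least double; the 1.5 kcal/mol reflects how the differences scatter, not how accurate either level is.

This pair: a change of 1.0 kcal/mol in the difference, within the 1.5 kcal/mol that covers eight pairs in ten; and the cyclobutyl member keeps the lower reaction energy from B3LYP-D3(BJ)/def2-SVP to ωB97M-V/def2-TZVP.

How often such an estimate holds was counted on some computed cases of the class; for further cases it may hold less often.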